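`C[C:4](C)=[S+:2][O-:3].Fc1c(F)c(F)c([C:5]#[CH:8])c(F)c1F`

Notes to self. C4 carries two methyl groups and a double bond to S2, and S2 carries O3, with the formal plus on sulfur and the formal minus on oxygen. On the alkyne, C5 bears the pentafluorophenyl ring and C8 bears the terminal hydrogen. Drawn out: `C[C:4](C)=[S+:2][O-:3].Fc1c(F)c(F)c([C:5]#[CH:8])c(F)c1F>>C[C:4]1(C)[S:2][O:3][CH:8]=[C:5]1c1c(F)c(F)c(F)c(F)c1F`. As drawn, from left to right, this step is a 1,3-dipolar cycloaddition of a sulfine (a thiocarbonyl oxide) to an alkyne. C4-C5 and O3-C8 are the new bonds, and C4-S2 drops to a single bond. The product ring holds five atoms: C4, S2, O3, C8 and C5.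

The forecaster reasoned that the two methyl groups push electron density into the dipole. It reasoned that the five fluorines drain the alkyne. The forecaster argued that this pairing would put C4 on C8, and it judged the drawn link to C5 to be the less matched one. It expected the gem-dimethyl carbon beside the fluorinated ring to be a further burden. The forecaster thought sulfines sluggish dipoles because it mistakenly took their sulfur-oxygen bond, which is short and strong for its kind, to be long. The barrier should then stand above that of the most reactive dipoles with activated alkynes. The forecaster reasoned that the reaction energy should be clearly negative, since two new sigma bonds form and an alkyne pi bond is traded for a ring alkene. It expected the weak ring sulfur-oxygen bond and the lost carbon-sulfur double bond to trim that drop.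

Now the calculation. The level is ωB97M-V/def2-TZVP//B3LYP-D3(BJ)/def2-SVP in the gas phase and the energies are given in electronic energy, unless something else is named; a barrier is counted from the separated molecules. The saddle point comes out with a barrier of 21.9 kcal/mol in electronic energy above the separated molecules at ωB97M-V/def2-TZVP//B3LYP-D3(BJ)/def2-SVP in the gas phase. On the height of that point, the blind forecast of 18.0 kcal/mol for the barrier in electronic energy above the separated molecules at ωB97M-V/def2-TZVP//B3LYP-D3(BJ)/def2-SVP in the gas phase lies 3.9 kcal/mol under the calculated value.

Next, the kinds of energy. Zero-point energy is the vibrational energy a molecule keeps even in its lowest state, which the bare electronic energy leaves out. With that term the calculation has a barrier of 22.9 kcal/mol in electronic energy with zero-point energy above the separated molecules at ωB97M-V/def2-TZVP//B3LYP-D3(BJ)/def2-SVP in the gas phase. Enthalpy brings a barrier of 22.4 kcal/mol in enthalpy above the separated molecules at ωB97M-V/def2-TZVP//B3LYP-D3(BJ)/def2-SVP in the gas phase. Free energy comes in with a barrier of 35.8 kcal/mol in free energy (harmonic, 1 atm) above the separated molecules at ωB97M-V/def2-TZVP//B3LYP-D3(BJ)/def2-SVP in the gas phase. Next stands a barrier of 36.8 kcal/mol in free energy (low modes after Grimme, 1 atm) above the separated molecules at ωB97M-V/def2-TZVP//B3LYP-D3(BJ)/def2-SVP in the gas phase. A change of standard state brings a barrier of 33.9 kcal/mol in free energy (harmonic, 1 M) above the separated molecules at ωB97M-V/def2-TZVP//B3LYP-D3(BJ)/def2-SVP in the gas phase. The low-mode treatment at that standard state has a barrier of 34.9 kcal/mol in free energy (low modes after Grimme, 1 M) above the separated molecules at ωB97M-V/def2-TZVP//B3LYP-D3(BJ)/def2-SVP in the gas phase.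

Up to here every count began at the separated molecules. The same saddle point also has a barrier of 28.1 kcal/mol in electronic energy above the complex of the two partners at ωB97M-V/def2-TZVP//B3LYP-D3(BJ)/def2-SVP in the gas phase. In free energy the same start yields a barrier of 30.6 kcal/mol in free energy (harmonic, 1 M) above the complex of the two partners at ωB97M-V/def2-TZVP//B3LYP-D3(BJ)/def2-SVP in the gas phase.

Last, where the step leads. The step shows a -48.3 kcal/mol reaction energy in electronic energy between the separate, relaxed molecules of the two sides at ωB97M-V/def2-TZVP//B3LYP-D3(BJ)/def2-SVP in the gas phase. The blind forecast of -38.0 kcal/mol for the reaction energy in electronic energy between the separate, relaxed molecules of the two sides at ωB97M-V/def2-TZVP//B3LYP-D3(BJ)/def2-SVP in the gas phase lies 10.3 kcal/mol over the calculated value. The path shows a -42.1 kcal/mol reaction energy in electronic energy between the minima at the two ends of the path at ωB97M-V/def2-TZVP//B3LYP-D3(BJ)/def2-SVP in the gas phase. The path also has a -49.6 kcal/mol reaction energy in electronic energy between the minima at the two ends of the path at B3LYP-D3(BJ)/def2-SVP in the gas phase.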